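I start with the drawing. The phenyl member is `c1ccc([N+:2](=[CH2:3])[O-:6])cc1.c1coc([C:5]#[CH:9])n1>>c1ccc([N:2]2[CH2:3][CH:9]=[C:5](c3ncco3)[O:6]2)cc1`. One partner is `[CH:9]#[C:5]c1ncco1`, with the oxazole ring on C5 and a hydrogen on C9. The other partner is the nitrone `[CH2:3]=[N+:2]([O-:6])c1ccccc1`, with its phenyl group on N2. In the second member that nitrone becomes `[CH2:3]=[N+:2]([O-:6])C(C)(C)C`, with a tert-butyl group on N2. Nothing else differs.

Where does the change sit? N2 is bonded to both C3 and O6. C3-C9 forms. O6-C5 forms. C3-N2 drops to a single bond, and C5-C9 drops from a triple to a double bond. A ring of five atoms closes. N2 gains no new bond, so the varied group stands next to two reacting atoms. I commit to that reading.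

Now the forecaster's view of the pair. The forecaster reasoned that the phenyl group would conjugate with the nitrone and stabilize the separated dipole. It reasoned that this conjugation would be partly lost on the way to the transition state. The phenyl group should also make the dipole a weaker donor toward the alkyne. The tert-butyl group would have no conjugation to give up and should raise the donor orbital. The forecaster judged that the price of its size beside O6 would be smaller than the conjugation penalty. The forecaster expected the tert-butyl member to have the lower barrier by a stated gap.

Here the level is ωB97M-V/def2-TZVP//B3LYP-D3(BJ)/def2-SVP in the gas phase, energies are told in electronic energy and a barrier is measured from the separated molecules, save where something else is named. On the order of the two barriers, the blind forecast that the tert-butyl member would have the lower barrier does not hold: the barrier in electronic energy above the separated molecules at ωB97M-V/def2-TZVP//B3LYP-D3(BJ)/def2-SVP in the gas phase for the phenyl member, 7.9 kcal/mol, is lower than that for the tert-butyl member, 11.1 kcal/mol. The blind forecast of 2.0 kcal/mol for the gap by which the tert-butyl member would lie below the other, both barriers taken in electronic energy above the separated molecules at ωB97M-V/def2-TZVP//B3LYP-D3(BJ)/def2-SVP in the gas phase, came out 5.2 kcal/mol too large. Across the pair, the barrier in electronic energy above the separated molecules at ωB97M-V/def2-TZVP//B3LYP-D3(BJ)/def2-SVP in the gas phase of the phenyl member lies 3.2 kcal/mol below that of the tert-butyl member.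

I turn to the two transition states. Bond orders are Wiberg bond orders in the IAO basis and charges are IAO charges, at B3LYP-D3(BJ)/def2-SVP. I take the two forming bonds in the phenyl member, C3-C9 and O6-C5: at the transition state of the phenyl member, O6-C5 is less advanced than C3-C9. I ask the same of the tert-butyl member: at the transition state of the tert-butyl member, C3-C9 is further along than O6-C5. And where on the path do they stand? The transition state is early in both members. I check the remaining features of the saddle points: the two members are about the same in the mean share of their change in bond order that the two forming bonds have made, the charge on C3, the charge on O6, the charge on C9, the charge on C5 and the synchronicity, all at the transition state.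

Where does the step end? The reaction energy in electronic energy between the separate, relaxed molecules of the two sides at ωB97M-V/def2-TZVP//B3LYP-D3(BJ)/def2-SVP in the gas phase for the tert-butyl member, -52.3 kcal/mol, is higher than that for the phenyl member, -55.4 kcal/mol. I close with the barriers at the level of the geometries: the barrier in electronic energy above the separated molecules at B3LYP-D3(BJ)/def2-SVP in the gas phase for the phenyl member, 1.6 kcal/mol, is lower than that for the tert-butyl member, 4.7 kcal/mol.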